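`C[SiH:1](C)[CH2:2]/[CH:6]=[CH:7]/c1cccc(F)c1>>C[SiH:1](C)[C@H:7](c1cccc(F)c1)[CH:6]=[CH2:2]`

`CC(C)C/[CH:7]=[CH:6]/[CH2:2][SiH:1](C)C>>CC(C)C[C@H:7]([CH:6]=[CH2:2])[SiH:1](C)C`

The two reactions shown share their class: either one, taken from left to right as drawn, is a 1,3-silyl shift of an allylsilane.

Shared by both reactions: a silicon atom, Si1, carrying two methyl groups and one hydrogen, and a three-carbon chain made of C2, C6 and C7. Left-hand side of the 3-fluorophenyl member: Si1 is bonded to the methylene carbon C2, C2 is joined to C6 by a single bond, and a double bond links C6 and C7, with the 3-fluorophenyl group on C7. Left-hand side of the isobutyl member: the identical silicon and chain, with the isobutyl group on C7. Right-hand side of each member: Si1 is bonded to C7, and C6 and C2 make up a vinyl group on C7, with C2 as its terminal methylene. Bonds, for both members alike: the Si1-C7 bond forms. The Si1-C2 bond breaks. C2-C6 rises to a double bond. C6-C7 drops to a single bond. The one group changed from member to member is the substituent on C7, 3-fluorophenyl in one and isobutyl in the other. On the left-hand side it sits on C7, an atom whose bonds change. On the right-hand side it is still on C7, now the carbon that holds Si1.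

Which member has the lower, that is the more negative, reaction energy is said only for differences above 1.0 kcal/mol; the reaction energies compared are electronic ones, from the single level B3LYP-D3(BJ)/def2-SVP; either member's reaction energy is a difference between the reactant and the product, each at its lowest located minimum: right-hand side less left-hand side; structures are not part of the comparison: reactants and products are the gas-phase ones in both media. In the gas phase the 3-fluorophenyl member shows a reaction energy of 5.5 kcal/mol, the isobutyl member one of 3.2 kcal/mol: a difference of 2.3 kcal/mol, and the isobutyl member lies lower. Taken in a conductor-like polarizable continuum model of toluene, the reaction energy is 5.5 kcal/mol in the 3-fluorophenyl member's case and 3.2 kcal/mol in the isobutyl member's; the isobutyl member's reaction energy is the lower of the two, by 2.3 kcal/mol. The difference, the isobutyl member's reaction energy less the 3-fluorophenyl member's, is what a formal exchange would cost or give: the isobutyl member's reaction forwards together with the 3-fluorophenyl member's backwards. Between the gas phase and the conductor-like model of toluene the shifts in reaction energy are 0.0 kcal/mol for the 3-fluorophenyl member, 0.0 kcal/mol for the isobutyl member; the difference is -2.3 kcal/mol both times: unchanged to the tenth. For this class the count runs over 241 pairs, which draw on 183 reactions: one reaction energy shifts by 0.1 kcal/mol and a pair's difference by 0.1 kcal/mol (median sizes); in eight pairs out of ten the difference changes by 0.3 kcal/mol at most; a lower member can be named in the gas phase in 133 pairs: in the conductor-like model of toluene the same member is lower in 127, the other in none, and the call is too close in 6; this pair is part of that count. Given a further pair from this class, estimate the difference in the conductor-like model of toluene by the one in the gas phase; eight times out of ten the two lie within 0.3 kcal/mol; of the 133 ranked pairs the ranking survives in 127; here the difference is no steadier than a single reaction energy, whose median shift is 0.1 kcal/mol against 0.1 kcal/mol; the accuracy of the continuum model is not what these counts test. In this pair the difference is the same to the tenth at both settings, within the rule's 0.3 kcal/mol; in the gas phase as in the conductor-like model of toluene, the lower reaction energy belongs to the isobutyl member.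

How often such an estimate holds was counted on some computed cases of the class; for further cases it may hold less often.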